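`Br[C:1]#[N+:4][O-:9].CC(=O)OC[CH:2]=[C:3](C)C`

Both reactions join the same partner, bromonitrile oxide `[O-:9][N+:4]#[C:1]Br`, to a substituted alkene. In the oxide, C1 bears the bromine and is joined to N4, which carries O9. In each alkene, C3 carries two methyl groups, while C2 carries one hydrogen and the group that varies. That group is acetoxymethyl in `CC(=O)OC[CH:2]=[C:3](C)C` and formyl in `C[C:3](C)=[CH:2]C=O`. As drawn, C1-C2 forms and O9-C3 forms, closing a ring of five atoms. The varied group sits on an atom that gains a bond. In the formyl member its carbonyl carbon is bonded to C2, and in the acetoxymethyl member a methylene carbon stands between C2 and the ester oxygen.

From these structures the forecaster reasoned that the formyl group would act in two opposing ways. It reasoned that this group would lower the unoccupied orbital of the alkene and help the interaction with the dipole. It reasoned that conjugation of the aldehyde with the double bond would have to be given up as C2 pyramidalized. It mistakenly thought the polarization of the enal would be mismatched with the dipole carbon bonding to the formyl-bearing carbon, though that orientation is the matched one, joining the nucleophilic O9 to the electrophilic C3. The acetoxymethyl group should carry no such conjugation penalty. The forecaster judged that the lost conjugation and the supposed mismatch would outweigh the orbital gain. It expected the acetoxymethyl member to have the lower barrier by a gap of definite size.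

What follows is electronic energy at ωB97M-V/def2-TZVP on geometries from B3LYP-D3(BJ)/def2-SVP in the gas phase wherever nothing else is named, with each barrier counted from the separated molecules. On the direction of the effect, the blind forecast that the acetoxymethyl member would have the lower barrier does not hold: the barrier in electronic energy above the separated molecules at ωB97M-V/def2-TZVP//B3LYP-D3(BJ)/def2-SVP in the gas phase for the formyl member, 9.8 kcal/mol, is lower than that for the acetoxymethyl member, 10.9 kcal/mol. From the formyl member to the acetoxymethyl member, the barrier in electronic energy above the separated molecules at ωB97M-V/def2-TZVP//B3LYP-D3(BJ)/def2-SVP in the gas phase of the acetoxymethyl member lies 1.1 kcal/mol above that of the formyl member. The blind forecast of 2.0 kcal/mol for the gap by which the acetoxymethyl member would lie below the other, both barriers taken in electronic energy above the separated molecules at ωB97M-V/def2-TZVP//B3LYP-D3(BJ)/def2-SVP in the gas phase, came out 3.1 kcal/mol too large. Beside these stands a second pair of barriers: the barrier in electronic energy above the separated molecules at B3LYP-D3(BJ)/def2-SVP in the gas phase for the formyl member, 5.5 kcal/mol, and that for the acetoxymethyl member, 5.7 kcal/mol, are about the same.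

Before the transition states are compared, one convention: the charges are IAO charges and the bond orders are of Wiberg's kind, in the IAO basis, at B3LYP-D3(BJ)/def2-SVP. The transition state is early in both members. The two forming bonds, C1-C2 and O9-C3, are the next thing to ask about, C2 being the atom with the varied group. The two members are about the same in the mean share of their change in bond order that the two forming bonds have made, the charge on C1 and the charge on O9, all at the transition state. C1-C2 and O9-C3 are about equally far along at the transition state of the formyl member. How evenly the bonds change in each member is a separate question: the synchronicity at the transition state of the formyl member, 0.98, is larger than that at the transition state of the acetoxymethyl member, 0.84. For the end of the step, the reaction energy in electronic energy between the separate, relaxed molecules of the two sides at ωB97M-V/def2-TZVP//B3LYP-D3(BJ)/def2-SVP in the gas phase for the acetoxymethyl member, -60.5 kcal/mol, is lower than that for the formyl member, -55.3 kcal/mol.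

Now the atom that bears the varied group: the charge on C2 at the transition state of the formyl member, -0.23 e, is more negative than that at the transition state of the acetoxymethyl member, -0.17 e. On the alkene carbon with the two methyl groups, the charge on C3 at the transition state of the acetoxymethyl member, 0.07 e, is more negative than that at the transition state of the formyl member, 0.13 e. Does the charge on C3 at the transition state go along with the barrier here?

In this pair the lower barrier in electronic energy above the separated molecules at ωB97M-V/def2-TZVP//B3LYP-D3(BJ)/def2-SVP in the gas phase goes with the more positive charge on C3 at the transition state.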